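What sits on the reacting atoms? In `COC(=O)C[N+:2](=[CH2:5])[O-:7]` the nitrogen N2 carries the oxygen O7, the methylene end C5 and a side chain with an ester group. In `O=[N+]([O-])[CH:8]=[CH2:3]` the nitro group stands on C8, and C3 is the methylene end. The step as drawn is `COC(=O)C[N+:2](=[CH2:5])[O-:7].O=[N+]([O-])[CH:8]=[CH2:3]>>COC(=O)C[N:2]1[CH2:5][CH2:3][C@@H:8]([N+](=O)[O-])[O:7]1`.

As drawn, from left to right, this step is a 1,3-dipolar cycloaddition of a nitrone to an alkene.

Which bonds are new? They are C5-C3 and O7-C8, and the product `COC(=O)C[N:2]1[CH2:5][CH2:3][C@@H:8]([N+](=O)[O-])[O:7]1` holds a five-membered ring of N2, C5, C3, C8 and O7.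

What might the structures lead one to expect? The forecaster reasoned that the nitro group pulls electron density from the alkene. It reasoned that the nitrone's filled orbital and the alkene's empty one lie close in energy, and that the ester group slightly lowers the nitrone's nucleophilicity. From all this the forecaster inferred a figure for the barrier. For the reaction energy the forecaster reasoned that two pi bonds become two sigma bonds, and that the lost conjugation in the alkene and the lost delocalization in the nitrone would be costs. It concluded that the step should release energy.

How high is the barrier? Unless something else is named, barriers are counted from the separated molecules and given in electronic energy, in the gas phase, at ωB97M-V/def2-TZVP//B3LYP-D3(BJ)/def2-SVP. The calculation places at the top of the path a barrier of 3.7 kcal/mol above the separated molecules, in electronic energy at ωB97M-V/def2-TZVP//B3LYP-D3(BJ)/def2-SVP in the gas phase. The blind forecast of 12.0 kcal/mol for the barrier in electronic energy above the separated molecules at ωB97M-V/def2-TZVP//B3LYP-D3(BJ)/def2-SVP in the gas phase proved 8.3 kcal/mol too high.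

What does the kind of energy do to that figure? Next to the bare value stands a barrier of 5.7 kcal/mol above the separated molecules, in electronic energy with zero-point energy at ωB97M-V/def2-TZVP//B3LYP-D3(BJ)/def2-SVP in the gas phase. The enthalpy of activation is the difference in enthalpy between the saddle point and the starting molecules, which adds thermal energy and the pressure-volume term to the electronic and zero-point energy. The corresponding figure here is a barrier of 4.8 kcal/mol above the separated molecules, in enthalpy at ωB97M-V/def2-TZVP//B3LYP-D3(BJ)/def2-SVP in the gas phase. The step to free energy brings a barrier of 19.8 kcal/mol above the separated molecules, in free energy (harmonic, 1 atm) at ωB97M-V/def2-TZVP//B3LYP-D3(BJ)/def2-SVP in the gas phase. Treating the low modes separately gives a barrier of 19.8 kcal/mol above the separated molecules, in free energy (low modes after Grimme, 1 atm) at ωB97M-V/def2-TZVP//B3LYP-D3(BJ)/def2-SVP in the gas phase. A change of standard state then brings a barrier of 17.9 kcal/mol above the separated molecules, in free energy (low modes after Grimme, 1 M) at ωB97M-V/def2-TZVP//B3LYP-D3(BJ)/def2-SVP in the gas phase.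

From where is the count taken? The two partners also form a complex at the reactant end of the path, a minimum of its own. The calculation finds from there a barrier of 12.1 kcal/mol above the complex of the two partners, in electronic energy at ωB97M-V/def2-TZVP//B3LYP-D3(BJ)/def2-SVP in the gas phase. Its counterpart from the same minimum is a barrier of 14.5 kcal/mol above the complex of the two partners, in free energy (harmonic, 1 atm) at ωB97M-V/def2-TZVP//B3LYP-D3(BJ)/def2-SVP in the gas phase.

Where does the step lead?

The path shows a -29.2 kcal/mol reaction energy between the minima at the two ends of the path, in electronic energy at B3LYP-D3(BJ)/def2-SVP in the gas phase. The step has a -34.3 kcal/mol reaction energy between the minima at the two ends of the path, in electronic energy at ωB97M-V/def2-TZVP//B3LYP-D3(BJ)/def2-SVP in the gas phase. The reaction shows a -42.7 kcal/mol reaction energy between the separate, relaxed molecules of the two sides, in electronic energy at ωB97M-V/def2-TZVP//B3LYP-D3(BJ)/def2-SVP in the gas phase. As for the energy released, the blind forecast of -30.0 kcal/mol for the reaction energy in electronic energy between the separate, relaxed molecules of the two sides at ωB97M-V/def2-TZVP//B3LYP-D3(BJ)/def2-SVP in the gas phase proved 12.7 kcal/mol too high.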